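Question: for `[H]/N=[C:7](/C/[CH:9]=[CH:5]\O)[O:4]C>>[H]/N=[C:7]1/C[CH:9]1[CH:5](O)[O:4]C`, what did a forecast made from the structures alone say about the barrier, the forming bonds and the transition state, and what does the calculation give?

The forecaster pictured a single rearrangement in which the methoxy oxygen O4 would shift from C7 to C5 while a three-membered ring closes. The forecaster reasoned that C9 would attack C7 as the nucleophilic end of the enol unit. It reasoned that C5 would become short of electrons as the double bond is used up, and that O4 would then be captured there. The hydroxyl group on C5 and the imine nitrogen on C7 were expected to ease the shift. The forecaster argued that closing a three-membered ring with three bonds changing at once and poor orbital alignment should still cost a great deal of energy, so it expected a high barrier. For the geometry, the forecaster thought that the carbon atoms would approach reluctantly, so the new carbon-carbon contact should still be long at the saddle point. The forecaster assumed that O4 would already be near C5 and strongly attracted by it, so the new carbon-oxygen contact should be the shorter of the two forming bonds. The bond changes were expected to be roughly even, and the forecaster concluded that the transition state would be central.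

The drawn structures give the frame. In the reactant `[H]/N=[C:7](/C/[CH:9]=[CH:5]\O)[O:4]C`, O4 is bonded to C7, and C9 and C5 share a double bond. In the product `[H]/N=[C:7]1/C[CH:9]1[CH:5](O)[O:4]C`, C7-C9 forms, C5-O4 forms, and C7-O4 breaks, while C5-C9 drops to a single bond. The reacting atoms C7, O4, C5 and C9 make a ring of four atoms at the transition state.

As for the geometry, the calculation gives lengths of 2.22 Å for C7-C9 and 1.55 Å for C5-O4 and 1.93 Å for C7-O4 at the transition state. A word on definitions comes next: the bond orders are of Wiberg's kind, in the IAO basis and the charges are IAO charges, at B3LYP-D3(BJ)/def2-SVP on the data set's geometries. On how far each forming bond has come: C7-C9 has made 27% of its change in bond order at the transition state, and C5-O4 has made 78% of its change in bond order. For the breaking bond, C7-O4 has made 67% of its change in bond order. The bond changes are thus less even than the forecaster expected, with C7-C9 lagging behind the other two. For the set of bonds, on average the three forming and breaking bonds stand at 58% of their change in bond order. The former double bond shows a bond order of 1.16 for C5-C9. The charges at the two carbon atoms of that bond are given as C5 with a charge of 0.25 e and C9 with a charge of -0.47 e.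

Now the energies, with their convention: barriers are counted from the reactant as the data set optimised it on its own; unless something else is named they are given in electronic energy, in the gas phase, at B3LYP-D3/TZVP. The energies are the RGD1 data set's own, at B3LYP-D3/TZVP; the set assigned the saddle point to this reaction with a trained classifier and reports no path followed from it at a DFT level; bond orders and charges are ours, at B3LYP-D3(BJ)/def2-SVP on the data set's geometries. For the forward step the calculation gives a barrier of 78.4 kcal/mol in electronic energy at B3LYP-D3/TZVP in the gas phase (above the reactant as the data set optimised it on its own). Between the two sides it gives a reaction energy of 28.0 kcal/mol in electronic energy at B3LYP-D3/TZVP in the gas phase (between the molecules of the two sides, each as the data set optimised it on its own). For the back reaction it gives a reverse barrier of 50.4 kcal/mol in electronic energy at B3LYP-D3/TZVP in the gas phase (above the product as the data set optimised it on its own).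

The verdicts come item by item. On the energy: the blind forecast of 48.0 kcal/mol for the barrier in electronic energy at B3LYP-D3/TZVP in the gas phase (above the reactant as the data set optimised it on its own) came out 30.4 kcal/mol too low. On the carbon-carbon contact: the blind forecast of 2.12 Å for C7-C9 at the transition state came out 0.10 Å too short, which counts as a hit. On the carbon-oxygen contact: the forecast of 2.02 Å for C5-O4 came out 0.47 Å too long. On the position of the saddle point: the blind forecast that the transition state would be central holds: the transition state is central.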